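Which bonds have to be made, and which have to give way, in `COC(=O)[c:8]1c(=O)o[cH:6][cH:4][cH:7]1.C/[CH:5]=[CH:9]/CO>>COC(=O)[C@@:8]12C(=O)O[C@@H:6]([CH:4]=[CH:7]1)[C@H:9](CO)[C@H:5]2C`? The step drawn here, read from left to right, is a Diels-Alder reaction of a 2-pyrone with an alkene. You make two new bonds: C8-C5 forms, and C6-C9 forms. And what gives way? Look at the double bonds, as no atom leaves its partner here. C5-C9 drops to a single bond, C8-C7 drops to a single bond, and C4-C6 drops to a single bond. C7-C4 rises to a double bond.

What are the two molecules on the left? One is a six-membered lactone ring that carries a methyl ester group. Follow its atoms from C8 through C7, C4 and C6 to the ring oxygen, then through the lactone carbonyl carbon back to C8. What sits at the reacting atoms? C8 bears the ester group and the lactone carbonyl carbon, while C6 bears a hydrogen and the ring oxygen. The other molecule is an allylic alcohol, with its double bond drawn trans. C5 bears a methyl group and a hydrogen, and C9 bears a hydrogen and the hydroxymethyl group.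

And what do you have on the right? You have one bridged bicyclic lactone. C8 and C6 are its bridgeheads, joined by three bridges of two atoms each: the lactone unit, C7-C4 and C5-C9. C8 now has four carbon neighbours: the ester carbon, the lactone carbonyl carbon, C7 and C5. The product is drawn with defined stereocentres at C8, C6, C9 and C5.

The energies are electronic, in the gas phase; each reaction energy is taken between the separate, relaxed molecules of the two sides; only the level of the energy changes: the geometries are those of B3LYP-D3(BJ)/def2-SVP. At M06-2X/def2-TZVP this step's reaction energy is -29.1 kcal/mol; at ωB97M-V/def2-TZVP it is -33.6 kcal/mol: a shift of -4.5 kcal/mol. In this class, with 317 steps counted, the shift has its median at -4.1 kcal/mol; -4.7 kcal/mol to -3.5 kcal/mol holds eight of ten; this step is among those counted and lies inside that span. Given a further step of the class, the class's rule gives its reaction energy at ωB97M-V/def2-TZVP as the one at M06-2X/def2-TZVP less 4.1 kcal/mol; the margin is 0.6 kcal/mol, as far as that span reaches from the median; what the margin covers is the shift's spread among the counted steps, not the error of either level. For this step the rule yields -29.1 kcal/mol less 4.1 kcal/mol, that is -33.2 kcal/mol; the value computed at ωB97M-V/def2-TZVP is -33.6 kcal/mol; 0.4 kcal/mol apart, inside the margin.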